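`C[C:1]#[CH:9].CC(=O)OC[S:3][OH:2]`

Three bonds carry today's case, C9-H2, C1-S3 and O2-H2, and you can read the fate of each from the drawing: `C[C:1]#[CH:9].CC(=O)OC[S:3][OH:2]>>CC(=O)OC[S@@:3]([C:1](C)=[CH2:9])=[O:2]`. Take the left side. The alkyne `[CH:9]#[C:1]C` has a methyl group on C1, and C9 is its terminal carbon, carrying one hydrogen of its own. The second molecule, `CC(=O)OC[S:3][OH:2]`, has H2 on O2, O2 on S3, and S3 on a methylene carbon that leads into the ester group. Now the right side. The former H2 is bonded to C9, and S3 is bonded to C1 as well as to O2. So two bonds form, C9-H2 and C1-S3, and one breaks, O2-H2. Each of the two alkyne carbons takes one new partner: C9 takes H2, and C1 takes S3. C9-C1, drawn triple on the left, is drawn double on the right, and the link from S3 to O2 is drawn double too. Five named atoms take part: C1, C9, S3, O2 and H2. As drawn, from left to right, this step is a syn addition of a sulfenic acid to an alkyne over five centres, giving the vinyl sulfoxide.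

Before we walk the path, you need two conventions. Unless something else is named, an energy here is an electronic energy at B3LYP-D3(BJ)/def2-SVP in the gas phase and a barrier is counted from the complex of the two partners. Bond orders are Wiberg bond orders in the IAO basis.

Now walk the path, with your eye on H2 and on the pair C1 and S3. At 3% of the stretch of the path in which the bonds change, the electronic energy at B3LYP-D3(BJ)/def2-SVP in the gas phase is 7.9 kcal/mol above the complex of the two partners, with C9-H2 at 1.84 Å (bond order 0.08), C1-S3 at 2.75 Å (0.06), O2-H2 at 0.99 Å (0.78).

Where does the transition state lie? The transition state lies at 45% of the stretch of the path in which the bonds change. And how far have the three bonds come there? Early or late is judged here by the bond orders: on average the three forming and breaking bonds have come 43% of their way at the transition state (early under 40%, late over 60%), which makes it central; the place on the way, in per cent of the stretch, is a second measure. What do C9-H2, C1-S3 and O2-H2 look like at that saddle point? At 45% of the stretch of the path in which the bonds change, the electronic energy at B3LYP-D3(BJ)/def2-SVP in the gas phase is 19.7 kcal/mol above the complex of the two partners, with C9-H2 at 1.38 Å (bond order 0.42), C1-S3 at 2.40 Å (0.36), O2-H2 at 1.21 Å (0.47). How does O2-H2 stand against the two new bonds? At the transition state, O2-H2 and C9-H2 are about equally far along, and at the transition state, O2-H2 and C1-S3 are about equally far along. How high is the climb? It comes out as a 19.7 kcal/mol barrier at B3LYP-D3(BJ)/def2-SVP in the gas phase, in electronic energy, above the complex of the two partners. Right beside it stands a 24.1 kcal/mol barrier at ωB97M-V/def2-TZVP//B3LYP-D3(BJ)/def2-SVP in the gas phase, in electronic energy, above the complex of the two partners.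

Do the bonds change together or one after the other? Along the path O2-H2 and C9-H2 change together. Along the path the bonds change in one stage. How far along the stretch does each bond reach the midpoint of its change? C9-H2 has made half of its change by 47% of the stretch of the path in which the bonds change; C1-S3 has made half of its change by 49% of that stretch; O2-H2 has made half of its change by 47% of that stretch.

Now take the other side of the saddle point, with O2-H2 as the bond to watch. At 95% of the stretch of the path in which the bonds change, the electronic energy at B3LYP-D3(BJ)/def2-SVP in the gas phase is 4.9 kcal/mol below the complex of the two partners, with C9-H2 at 1.10 Å (bond order 0.89), C1-S3 at 2.01 Å (0.76), O2-H2 at 1.97 Å (0.05). The point at 95% of that stretch is not the path's end: its energy stands 8.4 kcal/mol above the minimum at the product end of the path. The calculation gives a -13.3 kcal/mol reaction energy at B3LYP-D3(BJ)/def2-SVP in the gas phase, in electronic energy, between the minima at the two ends of the path.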